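Exam question: how high is the barrier of the step below, and what number does each level of theory give for the same saddle point?

In the first reactant, `C[c:8]1o[c:1](C)[cH:9][cH:2]1`, a five-membered ring holds one oxygen, and a methyl group sits on each of the two carbons bonded to that oxygen, C8 and C1. C2, next to C8, and C9, next to C1, each carry one hydrogen. In the second reactant, `C1COC([CH:6]=[O:7])O1`, C6 carries one hydrogen, a double bond to O7, and a five-membered ring with two oxygens, joined through the ring carbon that stands between those oxygens. The step as drawn is `C[c:8]1o[c:1](C)[cH:9][cH:2]1.C1COC([CH:6]=[O:7])O1>>C[C@@:8]12O[C@@:1](C)([CH:9]=[CH:2]1)[O:7][C@@H:6]2C1OCCO1`. The step drawn here, read from left to right, is a hetero-Diels-Alder reaction of a diene with a heterodienophile.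

Two bonds form, C8-C6 and C1-O7. C6-O7 drops to a single bond. C8-C2 and C9-C1 each drop to a single bond, and C2-C9 rises to a double bond. At the saddle point the reacting atoms form a ring of six atoms, and the shape is exo.

The saddle point and the minima on both sides were optimised at B3LYP-D3(BJ)/def2-SVP, and each of the other levels is a single point on those structures. How high is the barrier at the level of the geometry? What do the four single points give? Which way, and by how much, does each differ from the level of the geometry?

What follows is electronic energy at B3LYP-D3(BJ)/def2-SVP in the gas phase, with each barrier counted from the separated molecules, wherever nothing else is named. On this footing the step faces a 14.7 kcal/mol barrier at B3LYP-D3(BJ)/def2-SVP in the gas phase, in electronic energy, above the separated molecules. The first single point yields a 23.8 kcal/mol barrier at B3LYP/6-31G(d)//B3LYP-D3(BJ)/def2-SVP in the gas phase, in electronic energy, above the separated molecules. The second brings a 19.9 kcal/mol barrier at B3LYP-D3(BJ)/def2-TZVP//B3LYP-D3(BJ)/def2-SVP in the gas phase, in electronic energy, above the separated molecules. With the third, the step faces an 18.8 kcal/mol barrier at M06-2X/def2-TZVP//B3LYP-D3(BJ)/def2-SVP in the gas phase, in electronic energy, above the separated molecules. The fourth yields a 15.4 kcal/mol barrier at PBE0-D3(BJ)/def2-TZVP//B3LYP-D3(BJ)/def2-SVP in the gas phase, in electronic energy, above the separated molecules.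

What separates the two ends of the step? The level of the geometry assigns it a -1.3 kcal/mol reaction energy at B3LYP-D3(BJ)/def2-SVP in the gas phase, in electronic energy, between the separate, relaxed molecules of the two sides. The first single point yields a 7.6 kcal/mol reaction energy at B3LYP/6-31G(d)//B3LYP-D3(BJ)/def2-SVP in the gas phase, in electronic energy, between the separate, relaxed molecules of the two sides. The second brings a 4.9 kcal/mol reaction energy at B3LYP-D3(BJ)/def2-TZVP//B3LYP-D3(BJ)/def2-SVP in the gas phase, in electronic energy, between the separate, relaxed molecules of the two sides. The third assigns a -3.0 kcal/mol reaction energy at M06-2X/def2-TZVP//B3LYP-D3(BJ)/def2-SVP in the gas phase, in electronic energy, between the separate, relaxed molecules of the two sides. The fourth yields a -4.0 kcal/mol reaction energy at PBE0-D3(BJ)/def2-TZVP//B3LYP-D3(BJ)/def2-SVP in the gas phase, in electronic energy, between the separate, relaxed molecules of the two sides.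

Now the differences between the barriers, in the same order of levels. To begin, with B3LYP-D3(BJ)/def2-SVP as the reference, B3LYP/6-31G(d)//B3LYP-D3(BJ)/def2-SVP gives a barrier, counted from the separated molecules, that is 9.1 kcal/mol higher, in electronic energy in the gas phase. For the second single point, with B3LYP-D3(BJ)/def2-SVP as the reference, B3LYP-D3(BJ)/def2-TZVP//B3LYP-D3(BJ)/def2-SVP gives a barrier, counted from the separated molecules, that is 5.2 kcal/mol higher, in electronic energy in the gas phase. For the third, with B3LYP-D3(BJ)/def2-SVP as the reference, M06-2X/def2-TZVP//B3LYP-D3(BJ)/def2-SVP gives a barrier, counted from the separated molecules, that is 4.1 kcal/mol higher, in electronic energy in the gas phase. For the fourth, with B3LYP-D3(BJ)/def2-SVP as the reference, PBE0-D3(BJ)/def2-TZVP//B3LYP-D3(BJ)/def2-SVP moves the barrier, counted from the separated molecules, by no more than 0.7 kcal/mol, in electronic energy in the gas phase: the two values count as about the same.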